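Notes on this azide and alkyne, starting at the reactant end of the path, with both partners as drawn. The azide is `CC[N:3]=[N+:4]=[N-:6]` and the alkyne is `CC(C)C[C:5]#[CH:9]`; the whole step reads `CC[N:3]=[N+:4]=[N-:6].CC(C)C[C:5]#[CH:9]>>CC[n:3]1[n:4][n:6][c:5](CC(C)C)[cH:9]1`.

As drawn, from left to right, this step is a 1,3-dipolar cycloaddition of an azide to an alkyne.

The azide chain runs N3, N4, N6. N3 carries the ethyl group and is drawn with a double bond to N4, N4 bears the formal plus charge, and the terminal N6 bears the formal minus charge. In the alkyne a triple bond joins C5 and C9; C5 carries the isobutyl group and C9 carries the terminal hydrogen.

Two bonds form: N3-C9 and N6-C5. N3 and N6 are the two ends of the azide chain, C9 and C5 are the two ends of the triple bond, and each end of the one meets one end of the other. The drawn product, `CC[n:3]1[cH:9][c:5](CC(C)C)[n:6][n:4]1`, holds a ring of five atoms: N3, N4, N6, C5 and C9. N4 takes no new bond and stands between N3 and N6 in that ring. The drawn pairing puts the isobutyl group on the ring carbon next to N6, and the ethyl group stays on N3.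

Two things stay open here: where the transition state lies, and the order in which the two new bonds change.

Conventions for everything below: here the level is B3LYP-D3(BJ)/def2-SVP in the gas phase, energies are told in electronic energy and a barrier is measured from the complex of the two partners, save where something else is named. The bond orders are of Wiberg's kind, in the IAO basis.

The atoms to watch are N3 with C9 and N6 with C5. Once 3% of the stretch of the path in which the bonds change lies behind, the electronic energy at B3LYP-D3(BJ)/def2-SVP in the gas phase has come to 13.2 kcal/mol above the complex of the two partners; N3-C9 measures 2.44 Å (bond order 0.08), N6-C5 measures 2.52 Å (0.07).

Where does the transition state lie? The transition state is reached at 30% of the stretch of the path in which the bonds change. In the calculation the climb to it comes out as a barrier of 18.9 kcal/mol at B3LYP-D3(BJ)/def2-SVP in the gas phase, in electronic energy, above the complex of the two partners. Beside it stands a barrier of 23.1 kcal/mol at ωB97M-V/def2-TZVP//B3LYP-D3(BJ)/def2-SVP in the gas phase, in electronic energy, above the complex of the two partners.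

How far have the forming bonds come at that point? The two forming bonds have made 22% of their change in bond order at the transition state, on average: by that measure (under 40% early, over 60% late) it is early; where it lies on the way, in per cent of the stretch, is another measure. Which of the two new bonds has come further there? N3-C9 and N6-C5 are about equally far along at the transition state.

And over the whole stretch, do N3-C9 and N6-C5 change together or one after the other? Along the path N3-C9 and N6-C5 change together. N3-C9 has made half of its change by 54% of the stretch of the path in which the bonds change, and N6-C5 has made half of its change by 55% of that stretch. Along the path the bonds change in one stage.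

Back to N3 with C9 and N6 with C5. Once 76% of the stretch of the path in which the bonds change lies behind, the electronic energy at B3LYP-D3(BJ)/def2-SVP in the gas phase has come to 21.0 kcal/mol below the complex of the two partners; N3-C9 measures 1.67 Å (bond order 0.93), N6-C5 measures 1.66 Å (0.96). The path goes on beyond the point at 76% of that stretch: the energy there is still 49.4 kcal/mol above the minimum at the product end of the path. The step as a whole shows a reaction energy of -70.4 kcal/mol at B3LYP-D3(BJ)/def2-SVP in the gas phase, in electronic energy, between the minima at the two ends of the path.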